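Bonds to make, bonds to change: you can read every one of them from `C/[N:8]=[N+:9](\C)[N-:3]C(=O)C(F)(F)F.C1[CH:4]=[CH:5]1>>C[N:8]1[N:9](C)[N:3](C(=O)C(F)(F)F)[C@H:5]2C[C@@H:4]12`. N8-C4 forms and N3-C5 forms, and those are the two new bonds of the step. N8-N9 drops to a single bond, and C4-C5 drops to a single bond as well. Does anything break outright? Nothing does: every atom keeps the neighbours it had, and the product is one molecule.

Now take the partners one at a time. On the left stands `C/[N:8]=[N+:9](\C)[N-:3]C(=O)C(F)(F)F`, an open chain of three nitrogens. N8 carries a methyl group and is drawn with a double bond to N9. N9 carries another methyl group and a formal positive charge. N3 carries a formal negative charge and a carbonyl group, and the carbon of that carbonyl group holds a trifluoromethyl group. The other partner is `[CH:5]1=[CH:4]C1`, a three-membered ring of carbons, with C4 and C5 joined by the double bond and a methylene carbon closing the ring. Which atoms meet? The chain has N8 and N3 at its ends, and the ring offers C4 and C5.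

Follow the labels across the arrow. The product `C[N:8]1[C@@H:4]2C[C@@H:5]2[N:3](C(=O)C(F)(F)F)[N:9]1C` has N8 bonded to C4 and N3 bonded to C5, so N8, N9, N3, C5 and C4 stand in a new ring, and that ring shares C4-C5 with the three-membered ring. What about the formal charges? The product is drawn with none: N8, N9 and N3 each carry three single bonds. N9-N3 is a single line on both sides of the arrow. C4 and C5 each hold one hydrogen on both sides, and the product is drawn with a defined configuration at each of them.

And the transition state? There the reacting atoms form a ring of five atoms, and the calculation has it as endo. How high is that pass?

Each number in a solvent rests on single points at the gas-phase geometries, in electronic energy at B3LYP-D3(BJ)/def2-SVP, and is set against the gas phase; the barrier is counted from the complex of the two partners; up to 0.5 kcal/mol counts as about the same. For this step, the calculation gives a barrier of 5.1 kcal/mol in the gas phase. Acetonitrile raises the barrier by 1.5 kcal/mol in the conductor-like model and raises it by 1.7 kcal/mol in SMD. Toluene raises the barrier by 0.8 kcal/mol in the conductor-like model and raises it by 0.8 kcal/mol in SMD. Acetonitrile leaves the barrier 0.7 kcal/mol above where toluene leaves it, both in the conductor-like model. Charges are IAO charges. The labelled atoms are the chain nitrogens N8, N9 and N3 and the ring carbons C4 and C5, and the bonds that change at them are N8-C4, N3-C5, N8-N9, C4-C5 and N9-N3. At the transition state the labelled atoms bear 0.19 e less charge, signs aside, than at the reactant end of the path. Take 100 steps computed alike whose labelled atoms bear over 0.10 e less charge, signs aside, at the transition state: acetonitrile in the conductor-like model lowers the barrier in 30 of them, leaves it about the same in 35 and raises it in 35; this step is among the 35 with the higher barrier; in SMD acetonitrile raises this step's barrier.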